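`C[O:6][CH:8](N)[CH:4]=[O:5]`

Two bonds have to be made and one broken: C4-O6 forms, C8-O5 forms, and C8-O6 breaks. The reaction is `C[O:6][CH:8](N)[CH:4]=[O:5]>>C[O:6][CH:4]1[O:5][CH:8]1N`.

What do the drawn structures say about these atoms? In the reactant `C[O:6][CH:8](N)[CH:4]=[O:5]`, C8 carries the methoxy oxygen O6 and an amino group, and it is joined to the aldehyde carbon C4, which is double-bonded to O5. In the product `C[O:6][CH:4]1[O:5][CH:8]1N`, the methoxy group stands on C4, and O5 bridges C4 and C8 in a three-membered ring. C4-O5 drops to a single bond. The methoxy group thus moves from one carbon to its neighbour while the former carbonyl oxygen closes onto the carbon that was left.

Which atoms take part at the saddle point? They are C4, O5, O6 and C8, and at the saddle point these reacting atoms form a ring of four atoms.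

Where were the geometries found? The saddle point and the minima on both sides of it were optimised at B3LYP-D3(BJ)/def2-SVP in the gas phase. The energies at the other levels are single points on those same structures.

What remains open? How far does the barrier move when the dispersion term is left out, how far when the energy is taken at M06-2X/def2-TZVP, and how high is the barrier at each of the three levels? An energy needs its convention before it is quoted: barriers are counted from the minimum at the reactant end of the path; unless something else is named they are given in electronic energy, in the gas phase, at B3LYP-D3(BJ)/def2-SVP.

What does the dispersion term do to this barrier? The calculation gives a direct answer: at B3LYP-D3(BJ)/def2-SVP, in electronic energy, the D3(BJ) dispersion term moves the barrier, counted from the minimum at the reactant end of the path, by 0.3 kcal/mol, which counts as about the same.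

What does the change to the third level do? According to the calculation, set against B3LYP-D3(BJ)/def2-SVP, M06-2X/def2-TZVP//B3LYP-D3(BJ)/def2-SVP raises the barrier, counted from the minimum at the reactant end of the path, by 3.5 kcal/mol, both in electronic energy in the gas phase.

How high, then, is the barrier for the methoxy shift and ring closure at each level? By the calculation, the barrier in electronic energy above the minimum at the reactant end of the path in the gas phase, always with the saddle point and the minima on both sides as optimised at B3LYP-D3(BJ)/def2-SVP, comes to 40.3 kcal/mol at B3LYP-D3(BJ)/def2-SVP, 40.1 kcal/mol at B3LYP/def2-SVP and 43.8 kcal/mol at M06-2X/def2-TZVP.

What does the step cost or return between its two end points? At the geometry's own level the calculation gives a reaction energy in electronic energy between the minima at the two ends of the path at B3LYP-D3(BJ)/def2-SVP in the gas phase that comes to 15.1 kcal/mol. With the dispersion term left out it gives a reaction energy in electronic energy between the minima at the two ends of the path at B3LYP/def2-SVP//B3LYP-D3(BJ)/def2-SVP in the gas phase that comes to 14.5 kcal/mol. The third level gives a reaction energy in electronic energy between the minima at the two ends of the path at M06-2X/def2-TZVP//B3LYP-D3(BJ)/def2-SVP in the gas phase that comes to 11.1 kcal/mol.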